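The carbons whose bonds change carry their atom labels in the reaction as drawn: `CN1[CH2:3][CH:8]=[C:1](c2ccoc2)[CH2:6]1>>Cn1[cH:3][cH:8][c:1](-c2ccoc2)[cH:6]1.[H][H]`. As drawn, from left to right, this step is a loss of dihydrogen from a five-membered ring (a 1,4-elimination across the ring). H3-H6 forms, H3-C3 breaks and C6-H6 breaks: one new bond between two hydrogen atoms, and two bonds to carbon lost. H3 and H6 start on different carbons of the ring. The reactant holds a five-membered ring of one nitrogen and four carbons, in the sequence nitrogen, C3, C8, C1, C6. The nitrogen carries a methyl group and is bonded to both C3 and C6, so each hydrogen that leaves stands on a carbon next to nitrogen. C3 and C6 are methylene carbons: C3 bears H3 and a second hydrogen, and C6 bears H6 and a second hydrogen. Between them lies the one double bond of this ring, C8-C1. C8 bears one hydrogen. C1 bears the substituent, a furan ring of four carbons and one oxygen, attached through a carbon that has no bond to the oxygen. Along the chain C3, C8, C1, C6 three bonds change: C3-C8 rises to a double bond, C8-C1 drops to a single bond, and C1-C6 rises to a double bond. The second hydrogens on C3 and C6 remain as drawn, as do the methyl group, the two ring bonds to nitrogen and the furan ring. What is new in the product is a pyrrole ring with its double bonds at C3-C8 and C1-C6, in which C3, C6 and C8 each bear one hydrogen and C1 bears the furan ring; H3 and H6 make up the dihydrogen molecule. In this class one molecule passes through the saddle point; level, geometries and harmonic frequencies: B3LYP-D3(BJ)/def2-SVP, gas phase; both barriers count from the reactant at its lowest located minimum. Vibrations keep half a quantum each even at absolute zero: the zero-point energy; its change on the way to the saddle point goes into the barrier. This reaction's barrier: 47.1 kcal/mol in electronic energy, 42.4 kcal/mol with zero-point energy; the correction is -4.7 kcal/mol. 159 reactions counted for the class: a median correction of -4.6 kcal/mol, four in five between -5.1 kcal/mol and -4.5 kcal/mol. What to try on a further reaction of the class: take off 4.6 kcal/mol, allow a margin of 0.5 kcal/mol; at least four cases in five stayed inside that. For this reaction the median correction gives 42.5 kcal/mol, the computed barrier 42.4 kcal/mol: a gap of 0.1 kcal/mol, inside the margin.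

How often such an estimate holds was counted on some computed cases of the class; for further cases it may hold less often.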